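A: Take `c1[n:5]cc(cc1[N+]([O-])=O)S(=O)(=O)NC(C(C)(C)C)=O.[CH3:2][Br:8]>>O=S(c1cc([N+](=O)[O-])c[n+:5]([CH3:2])c1)(NC(=O)C(C)(C)C)=O.[Br-:8]`. As drawn, N5 is a ring nitrogen flanked by two ring carbons that each carry one hydrogen. One ring position further on each side, one carbon bears a nitro group and the other a sulfonyl group, whose nitrogen is acylated with a tert-butyl carbonyl group. C2 carries three hydrogens and Br8.

B: So N5-C2 forms and C2-Br8 breaks. In the product, N5 bears a positive formal charge and Br8 stands apart as bromide.

A: As drawn, the step is an SN2 attack on an alkyl halide by a pyridine-type ring nitrogen.

B: What is the barrier, then? And does one saddle point carry one figure or several?

A: One convention for the figures: the scale is gas-phase electronic energy, from the separate molecules, except where stated. A neural network potential named OrbMol v2 produced both geometries and energies. On that footing the step has a barrier of 34.5 kcal/mol, in electronic energy, above the separated molecules. The path was followed from one starting conformer.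

B: Which figure stands beside it once free energy replaces bare electronic energy?

A: The treatment of low modes after Grimme gives each vibration an entropy between that of a harmonic oscillator and that of a free rotor, closer to the rotor the softer the vibration, while zero-point energy and enthalpy stay harmonic. With that treatment this step shows a barrier of 46.8 kcal/mol, in free energy (Grimme's treatment of low modes, 298 K, 1 atm), above the separated molecules. Put as a shift, the barrier from the separate molecules rises by 12.3 kcal/mol once free energy replaces electronic energy.

B: From where else can a barrier be counted?

A: The same saddle point also carries a barrier of 36.4 kcal/mol, in electronic energy, above the complex of the two partners. From the complex of the two partners the electronic barrier is 1.9 kcal/mol higher than from the isolated molecules.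

B: And the free-energy figure on that count?

A: There the step shows a barrier of 39.7 kcal/mol, in free energy, above the complex of both partners. The potential stands in for ωB97M-V in def2-TZVPD.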